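`c1ccc(C/[CH:9]=[CH:2]/[CH2:8][B:4]2OCCO2)cc1`

Let me start with what has to happen. B4-C9 forms and B4-C8 breaks. Here is the reaction as drawn: `c1ccc(C/[CH:9]=[CH:2]/[CH2:8][B:4]2OCCO2)cc1>>c1ccc(C[C@@H:9]([CH:2]=[CH2:8])[B:4]2OCCO2)cc1`. As drawn, from left to right, this step is a 1,3-borotropic shift of an allylboron compound.

I read the left side. C8 is a methylene carbon and carries B4. C8 is joined to C2, and C2 is joined to C9 by a double bond. C9 carries a benzyl group.

Now the right side. B4 stands on C9. C9 still carries the benzyl group and stays bonded to C2. C2 and C8 make up a terminal vinyl group. So the three carbons C8, C2 and C9 stay in one chain, and B4 changes its carbon. C2-C9 drops to a single bond. C8-C2 rises to a double bond.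

I check the rest of the drawing. No hydrogen moves: C8 has two on both sides, C2 and C9 have one each. The ring with the two oxygens has five members. It appears unchanged on both sides. The phenyl ring is also unchanged.

That settles the drawing. The energy and the course of the path remain open, and I need the conventions for them. Barriers are counted from the minimum at the reactant end of the path; unless something else is named they are given in electronic energy, in the gas phase, at B3LYP-D3(BJ)/def2-SVP. Bond orders are Wiberg bond orders in the IAO basis.

I go to B4 and look at its two carbons, C9 and C8. At 1% of the stretch of the path in which the bonds change the electronic energy at B3LYP-D3(BJ)/def2-SVP in the gas phase is 16.7 kcal/mol above the minimum at the reactant end of the path, with B4-C9 at 2.46 Å (bond order 0.10), B4-C8 at 1.57 Å (0.91).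

I commit to the next thing, the saddle point. Where does the transition state lie? The transition state lies at 51% of the stretch of the path in which the bonds change. How do I rate that position by the bond changes? Judged by how far the bond changes have come, the transition state is central. The path has a single stage. How high is the barrier? The climb comes out as a barrier of 40.5 kcal/mol in electronic energy above the minimum at the reactant end of the path at B3LYP-D3(BJ)/def2-SVP in the gas phase. Beside it stands a barrier of 38.9 kcal/mol in electronic energy above the minimum at the reactant end of the path at ωB97M-V/def2-TZVP//B3LYP-D3(BJ)/def2-SVP in the gas phase.

I note both and move on. I return to B4, with C9 and C8 once more. At 99% of the stretch of the path in which the bonds change the electronic energy at B3LYP-D3(BJ)/def2-SVP in the gas phase is 20.5 kcal/mol above the minimum at the reactant end of the path, with B4-C9 at 1.56 Å (bond order 0.89), B4-C8 at 2.54 Å (0.08). At 99% of that stretch the path is not yet at its end: the energy there lies 18.9 kcal/mol above the minimum at the product end of the path. The calculation gives a reaction energy of 1.6 kcal/mol in electronic energy between the minima at the two ends of the path at B3LYP-D3(BJ)/def2-SVP in the gas phase.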